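The first thought on seeing the structures is of two ketenes about to share a ring: `C[Si](C)(C)[CH:1]=[C:6]=O.CC(C)=[C:8]=[O:9]>>CC(C)=[C:8]1[C@H:1]([Si](C)(C)C)[C:6](=O)[O:9]1`. The step drawn here, read from left to right, is a [2+2] cycloaddition of two ketenes to a 4-alkylidene beta-lactone (the diketene type). Partner A is `C[Si](C)(C)[CH:1]=[C:6]=O`, which bears C1 and C6, and partner B is `CC(C)=[C:8]=[O:9]`, which bears C8 and O9.

Each partner holds a central carbon, C6 in partner A and C8 in partner B, doubly bonded to oxygen on one side and to carbon on the other. The product as drawn holds a four-membered ring. Two bonds must form, C1-C8 and C6-O9. C1-C6 drops to a single bond, and C8-O9 drops to a single bond. The trimethylsilyl group stays on C1, and the oxygen on C6 stays out of the new bonds and ends as the carbonyl oxygen of the ring.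

The forecaster reasoned that the two cumulenes would meet in a crossed approach. It expected the terminal carbon C1 to act as the nucleophilic end of partner A. The forecaster assumed that C8 would be the electrophilic centre of partner B. C1 should attack C8, and C6 should then close onto O9 with no intermediate between. The forecaster pictured a nucleophilic addition with ring closure through the oxygen behind it. It expected the C1-C8 distance at the saddle point to be that of a bond largely formed. It expected the C6-O9 distance to be clearly longer, as for a bond only beginning to form. One bond largely formed and the other not should make the overall position central. The forecaster thought the silyl group would dampen the nucleophilicity of partner A. It thought the two methyl groups would make C8 less electrophilic. The closing of a four-membered ring and the loss of two cumulene pi systems should cost energy as well. The forecaster reasoned from these items to one figure for the barrier above the complex of the two partners.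

The calculation can be taken up with the isolated molecules and their frontier orbitals. Partner A has the HOMO of partner A at -6.5 eV at B3LYP-D3(BJ)/def2-SVP and the LUMO of partner A at -0.7 eV at B3LYP-D3(BJ)/def2-SVP. Partner B has the HOMO of partner B at -5.9 eV at B3LYP-D3(BJ)/def2-SVP and the LUMO of partner B at -0.8 eV at B3LYP-D3(BJ)/def2-SVP. The gap from the HOMO of partner A to the LUMO of partner B at B3LYP-D3(BJ)/def2-SVP, 5.6 eV, is larger than the gap from the HOMO of partner B to the LUMO of partner A at B3LYP-D3(BJ)/def2-SVP, 5.2 eV.

The next question is how the climb is composed, and for that the convention of the energies is needed: what follows is electronic energy at ωB97M-V/def2-TZVP on geometries from B3LYP-D3(BJ)/def2-SVP in the gas phase wherever nothing else is named, with each barrier counted from the complex of the two partners. The electronic distortion energy of partner A at B3LYP-D3(BJ)/def2-SVP in the gas phase, 12.5 kcal/mol, is smaller than that of partner B, 32.7 kcal/mol. The 12.5 kcal/mol of electronic energy to distort partner A, the 32.7 kcal/mol of electronic energy to distort partner B and the electronic interaction energy of -28.0 kcal/mol between them add up to the barrier of 17.2 kcal/mol in electronic energy above the separated molecules at B3LYP-D3(BJ)/def2-SVP in the gas phase. For the height of the step, the calculation has a barrier of 23.2 kcal/mol in electronic energy above the complex of the two partners at ωB97M-V/def2-TZVP//B3LYP-D3(BJ)/def2-SVP in the gas phase. The blind forecast of 25.0 kcal/mol for the barrier in electronic energy above the complex of the two partners at ωB97M-V/def2-TZVP//B3LYP-D3(BJ)/def2-SVP in the gas phase came out 1.8 kcal/mol too high, which counts as a hit. The whole step closes with a reaction energy of -23.6 kcal/mol in electronic energy between the minima at the two ends of the path at ωB97M-V/def2-TZVP//B3LYP-D3(BJ)/def2-SVP in the gas phase.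

Geometry comes next, one new bond at a time. The optimised saddle point shows a C1-C8 distance of 1.66 Å at the transition state. The forecast of 2.05 Å for C1-C8 came out 0.39 Å too long. The carbon-oxygen contact in the same structure stands at a C6-O9 distance of 2.47 Å. The forecast of 2.45 Å for C6-O9 came out 0.02 Å too short, which counts as a hit. For comparison, the finished ring has a C1-C8 distance of 1.51 Å at the product end of the path and a C6-O9 distance of 1.39 Å.

Charge and bond order remain to be looked at. Charges are IAO charges and bond orders are Wiberg bond orders in the IAO basis, at B3LYP-D3(BJ)/def2-SVP. Partner A has given up 0.55 e of charge at the transition state, and partner B has taken up 0.55 e of charge at the transition state. The oxygen that closes the ring shows -0.29 e on O9 at the reactant end of the path and -0.60 e on O9 at the transition state.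

What remains is how far each bond has come at the saddle point. The new bonds appear there as C1-C8 with a bond order of 0.71 and C6-O9 with a bond order of 0.07. The two old double bonds appear as C1-C6 with a bond order of 1.32 and C8-O9 with a bond order of 1.43. C1-C8 has made 71% of its change in bond order, and C6-O9 has made 7% of its change in bond order. The two forming bonds have made 39% of their change in bond order on average. The calculation assigns the pair a synchronicity of 0.17 at the transition state. Along the path C6-O9 lags behind C1-C8, and the path runs in one stage. As to the look of the transition state, the blind forecast that the transition state would be central does not hold: the transition state is early.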